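A: Start at the reactant end, with the ring still closed and every bond as drawn. The whole step reads `C[C@@H:8]1[O:1][CH:9]=[C:6]1c1ccc([N+](=O)[O-])cc1>>C/[CH:8]=[C:6](\c1ccc([N+](=O)[O-])cc1)[CH:9]=[O:1]`.

B: Take the left side. What is there?

A: The reactant holds a four-membered ring. Going round it, the atoms are C8, O1, C9 and C6, and C6 closes back onto C8. C8 carries a methyl group and a hydrogen, and it is drawn as a stereocentre. C9 carries a hydrogen and shares the drawn double bond with C6. C6 carries the nitrophenyl group.

B: And the right side?

A: The ring is gone and an open chain stands in its place. C8 still carries its methyl group and is now doubly bonded to C6. C6 keeps the nitrophenyl group and is singly bonded to C9, which has become an aldehyde carbon with O1 doubly bonded to it. The new alkene is drawn with a defined geometry.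

B: Then list what has to change.

A: O1-C8 breaks. O1-C9 rises to a double bond, C6-C8 rises to a double bond, and C9-C6 drops to a single bond. The nitro group and the benzene ring stand outside that list.

B: As drawn, from left to right, this step is a four-electron ring opening of a 2H-oxete.

A: That leaves the open questions. How high is the pass between the two ends? Where on the way does the transition state stand? Does the path pause anywhere between them?

B: Name the terms before any numbers. What follows is electronic energy at B3LYP-D3(BJ)/def2-SVP in the gas phase wherever nothing else is named, with each barrier counted from the minimum at the reactant end of the path. By bond order is meant the Wiberg bond order in the IAO basis, by charge the IAO charge.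

A: Then look at O1-C8, the one bond that has to break. In the calculation, at 4% of the stretch of the path in which the bonds change the electronic energy at B3LYP-D3(BJ)/def2-SVP in the gas phase is 10.7 kcal/mol above the minimum at the reactant end of the path, with O1-C8 at 1.63 Å (bond order 0.83).

B: Now the top of the pass. Where does it stand?

A: The transition state comes at 52% of the stretch of the path in which the bonds change. Judged by how far the bond changes have come, the transition state is central.

B: And how high is it?

A: The calculation finds a barrier in electronic energy above the minimum at the reactant end of the path at B3LYP-D3(BJ)/def2-SVP in the gas phase that comes to 23.0 kcal/mol, with a barrier in electronic energy above the minimum at the reactant end of the path at ωB97M-V/def2-TZVP//B3LYP-D3(BJ)/def2-SVP in the gas phase that comes to 26.1 kcal/mol beside it.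

B: Where does the breaking bond reach its midpoint?

A: O1-C8 is half changed at 53% of the stretch of the path in which the bonds change.

B: Is there any resting place along the way, some intermediate between the open chain and the ring?

A: The path has a single stage.

B: Take O1-C8 once more, on the far side of the pass. What remains of that bond, and what does the molecule cost there?

A: As computed, at 96% of the stretch of the path in which the bonds change the electronic energy at B3LYP-D3(BJ)/def2-SVP in the gas phase is 12.0 kcal/mol above the minimum at the reactant end of the path, with O1-C8 at 2.30 Å (bond order 0.13). At 96% of that stretch the path is not yet at its end: the energy there lies 32.9 kcal/mol above the minimum at the product end of the path. The step has a reaction energy of -20.9 kcal/mol in electronic energy between the minima at the two ends of the path at B3LYP-D3(BJ)/def2-SVP in the gas phase.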